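`CC(=O)/[CH:5]=[N+:9](\C)[CH2-:3].CO[C:2](C)=[CH2:1]`

We have one change on the board: the group on C5 is acetyl in one member and ethyl in the other, and everything else stays as it is. The acetyl member is drawn as `CC(=O)/[CH:5]=[N+:9](\C)[CH2-:3].CO[C:2](C)=[CH2:1]>>CO[C@:2]1(C)[C@@H:5](C(C)=O)[N:9](C)[CH2:3][CH2:1]1`, and the ethyl member as `CC/[CH:5]=[N+:9](\C)[CH2-:3].CO[C:2](C)=[CH2:1]>>CC[C@@H:5]1[N:9](C)[CH2:3][CH2:1][C@@:2]1(C)OC`. In each, C5-C2 forms and C3-C1 forms, and C5, N9, C3, C1 and C2 close into a ring of five atoms. The group we changed sits directly on C5, an atom that gains a bond.

Let us write our questions up. How high is the barrier with each group? How far has each new bond come at the transition state? What charge sits on the reacting carbons, and where does each step end?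

For the energies on this board, we agree that energies are given in electronic energy at ωB97M-V/def2-TZVP//B3LYP-D3(BJ)/def2-SVP in the gas phase and a barrier is counted from the separated molecules, unless something else is named. Turning to the two groups on C5, we see that from the acetyl member to the ethyl member the barrier in electronic energy above the separated molecules at ωB97M-V/def2-TZVP//B3LYP-D3(BJ)/def2-SVP in the gas phase goes down by 6.1 kcal/mol, from 9.6 kcal/mol to 3.5 kcal/mol.

Now we stand in front of each transition state in turn. For what comes next, we note that the bond orders are of Wiberg's kind, in the IAO basis and the charges are IAO charges, at B3LYP-D3(BJ)/def2-SVP. We start at C5, where the group sits, and with the bond that C5 makes to the alkene. How far has C5-C2 come in each member, and what about the carbon at the other end of the alkene? The two members are about the same in the share of its change in bond order that C5-C2 has made and the charge on C1, all at the transition state.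

The other new bond joins C3 to C1, at the methylene end of both partners. How far has C3-C1 come? The share of its change in bond order that C3-C1 has made at the transition state of the acetyl member, 39%, is larger than that at the transition state of the ethyl member, 29%. Looking inside the ethyl member alone, we find that C3-C1 and C5-C2 are about equally far along at the transition state of the ethyl member.

Now the charges on the carbons that carry the new bonds. C5 bears the group, and the calculation has the charge on C5 at the transition state of the acetyl member, -0.20 e, is more negative than that at the transition state of the ethyl member, -0.14 e. At C3, the atom across N9 from C5, the charge on C3 at the transition state of the acetyl member, -0.19 e, is more positive than that at the transition state of the ethyl member, -0.29 e. On the alkene side, the acetyl member has C2 with a charge of 0.20 e at the transition state of the acetyl member and the ethyl member has C2 with a charge of 0.18 e at the transition state of the ethyl member.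

And where on the path do these saddle points stand? The transition state is early in both members. Where does each step end? We look at the ring as formed, and the reaction energy in electronic energy between the separate, relaxed molecules of the two sides at ωB97M-V/def2-TZVP//B3LYP-D3(BJ)/def2-SVP in the gas phase for the ethyl member, -71.4 kcal/mol, is lower than that for the acetyl member, -54.1 kcal/mol. We also hold up the two barriers from the method that gives the geometries: the barrier in electronic energy above the separated molecules at B3LYP-D3(BJ)/def2-SVP in the gas phase for the acetyl member, 4.1 kcal/mol, is higher than that for the ethyl member, 0.3 kcal/mol.

And how does the barrier go with the progress of C3-C1 in this pair? In this pair the lower barrier in electronic energy above the separated molecules at ωB97M-V/def2-TZVP//B3LYP-D3(BJ)/def2-SVP in the gas phase goes with the smaller share of its change in bond order that C3-C1 has made at the transition state.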